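Start with what sits at the reacting atoms. In `CCC/[C:8](C)=[S+:6]/[O-:9]`, C8 carries a methyl group and a propyl group and is double-bonded to S6, and S6 bears O9, drawn with a positive charge on sulfur and a negative charge on oxygen. In `CC(C)[C:3]#[CH:1]`, C3 carries an isopropyl group, and C1 at the end of the triple bond carries only a hydrogen. What do you get when these two meet? Here is the step as drawn: `CCC/[C:8](C)=[S+:6]/[O-:9].CC(C)[C:3]#[CH:1]>>CCC[C@:8]1(C)[S:6][O:9][C:3](C(C)C)=[CH:1]1`. The step drawn here, read from left to right, is a 1,3-dipolar cycloaddition of a sulfine (a thiocarbonyl oxide) to an alkyne. Go through the labels and you can read the changes yourself: C8-C1 forms, O9-C3 forms, and C8-S6 drops to a single bond. C1-C3, a triple bond on the left, is a double bond on the right. The ring in the product has five atoms: C8, S6, O9, C3 and C1.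

How high should that climb be, judging from the structures alone? The forecaster reasoned that an unactivated alkyne with only weak alkyl donors would give a mediocre frontier-orbital match with the sulfine. It also expected an extra cost from building a fully substituted C8, which it mistakenly placed next to the isopropyl-bearing C3; in fact C8 bonds to C1, and C3 to O9. The forecaster concluded that both points should push the barrier up. And how far down should the step go? The forecaster reasoned that two strong sigma bonds would outweigh the carbon-sulfur pi bond and the alkyne pi bond given up. It expected a clearly downhill step, but the five-membered ring should pay back part of that gain.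

Now you need numbers, and first you need to know what kind of number you are looking at. What follows is electronic energy at ωB97M-V/def2-TZVP on geometries from B3LYP-D3(BJ)/def2-SVP in the gas phase wherever nothing else is named, with each barrier counted from the separated molecules. For the bare electronic picture, the calculation finds a barrier in electronic energy above the separated molecules at ωB97M-V/def2-TZVP//B3LYP-D3(BJ)/def2-SVP in the gas phase that comes to 23.0 kcal/mol. On the height of this saddle point, the blind forecast of 23.0 kcal/mol for the barrier in electronic energy above the separated molecules at ωB97M-V/def2-TZVP//B3LYP-D3(BJ)/def2-SVP in the gas phase was exactly right, which counts as a hit.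

But is that the barrier? It is one correct number, and the same saddle point can be quoted in other ways, so walk along the kinds of energy with me. The first stop on that walk is a barrier in electronic energy with zero-point energy above the separated molecules at ωB97M-V/def2-TZVP//B3LYP-D3(BJ)/def2-SVP in the gas phase that comes to 23.7 kcal/mol. The second stop is a barrier in enthalpy above the separated molecules at ωB97M-V/def2-TZVP//B3LYP-D3(BJ)/def2-SVP in the gas phase that comes to 23.2 kcal/mol. Then comes the quantity you will usually want. It is the height that enters the rate constant of a step, with the thermal motion of the molecules counted in at a given temperature and pressure. Here you meet a barrier in free energy (harmonic, 1 atm) above the separated molecules at ωB97M-V/def2-TZVP//B3LYP-D3(BJ)/def2-SVP in the gas phase that comes to 37.0 kcal/mol. Going from electronic energy to free energy (harmonic, 1 atm) at B3LYP-D3(BJ)/def2-SVP in the gas phase raises the barrier, counted from the separated molecules, by 14.0 kcal/mol.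

What about the low modes? Their treatment brings you to a barrier in free energy (low modes after Grimme, 1 atm) above the separated molecules at ωB97M-V/def2-TZVP//B3LYP-D3(BJ)/def2-SVP in the gas phase that comes to 37.5 kcal/mol. And the standard state? Moving to the other one, you reach a barrier in free energy (harmonic, 1 M) above the separated molecules at ωB97M-V/def2-TZVP//B3LYP-D3(BJ)/def2-SVP in the gas phase that comes to 35.1 kcal/mol. Change both and you stand at a barrier in free energy (low modes after Grimme, 1 M) above the separated molecules at ωB97M-V/def2-TZVP//B3LYP-D3(BJ)/def2-SVP in the gas phase that comes to 35.6 kcal/mol.

Where does the step lead in the end? The reaction has a reaction energy in electronic energy between the separate, relaxed molecules of the two sides at ωB97M-V/def2-TZVP//B3LYP-D3(BJ)/def2-SVP in the gas phase that comes to -50.0 kcal/mol. The blind forecast of -31.0 kcal/mol for the reaction energy in electronic energy between the separate, relaxed molecules of the two sides at ωB97M-V/def2-TZVP//B3LYP-D3(BJ)/def2-SVP in the gas phase was 19.0 kcal/mol too high. The path shows a reaction energy in electronic energy between the minima at the two ends of the path at ωB97M-V/def2-TZVP//B3LYP-D3(BJ)/def2-SVP in the gas phase that comes to -45.0 kcal/mol. The path also shows a reaction energy in electronic energy between the minima at the two ends of the path at B3LYP-D3(BJ)/def2-SVP in the gas phase that comes to -53.7 kcal/mol.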